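`CC(=O)[CH:4]=[N+:9]=[N-:6].CC(=O)OC[C:1]#[C:2]C`

Exam question: follow the step between the two molecules below from the reactant end of its path to the product end, and state where its transition state lies and how high it stands.

The ring in which the bonds change has five atoms: C4, N9, N6, C1 and C2. The reaction as drawn is `CC(=O)[CH:4]=[N+:9]=[N-:6].CC(=O)OC[C:1]#[C:2]C>>CC(=O)OC[C:1]1=[C:2](C)[C@@H:4](C(C)=O)[N:9]=[N:6]1`. The step drawn here, read from left to right, is a 1,3-dipolar cycloaddition of a diazo compound to an alkyne.

In the diazo compound `CC(=O)[CH:4]=[N+:9]=[N-:6]`, C4 carries one hydrogen and an acetyl group, and a double bond joins it to N9. N9 bears the formal positive charge, and a double bond joins it to the terminal N6, which bears the formal negative charge. In the alkyne `C[C:2]#[C:1]COC(C)=O`, a triple bond joins C1 and C2. C2 carries a methyl group, and C1 carries a methylene group bound to the oxygen of an ester group.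

Two bonds form, C4-C2 and N6-C1, and these close the ring. C4-N9 drops to a single bond. C2-C1, a triple bond in the alkyne, stands as a double bond in the ring. N9-N6 is drawn as a double bond on both sides. The drawn product `CC(=O)OC[C:1]1=[C:2](C)[C@@H:4](C(C)=O)[N:9]=[N:6]1` carries no formal charges, and C4 in it holds the hydrogen and the acetyl group.

The calculation now takes over from the drawings. The path runs in one stage. Unless something else is named, an energy here is an electronic energy at B3LYP-D3(BJ)/def2-SVP in the gas phase and a barrier is counted from the complex of the two partners. By bond order is meant the Wiberg bond order in the IAO basis.

Look at C4-C2 and N6-C1, the two bonds that form: once 25% of the stretch of the path in which the bonds change lies behind, the electronic energy at B3LYP-D3(BJ)/def2-SVP in the gas phase has come to 22.7 kcal/mol above the complex of the two partners; C4-C2 measures 2.39 Å (bond order 0.19), N6-C1 measures 2.29 Å (0.20).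

Where does the transition state lie? The transition state lies at 35% of the stretch of the path in which the bonds change.

How far have the forming bonds changed there? The two forming bonds have made 28% of their change in bond order at the transition state, on average: by that measure (under 40% early, over 60% late) it is early; where it lies on the way, in per cent of the stretch, is another measure.

How high is the barrier? The calculation gives a barrier of 24.0 kcal/mol in electronic energy above the complex of the two partners at B3LYP-D3(BJ)/def2-SVP in the gas phase, and next to it stands a barrier of 25.5 kcal/mol in electronic energy above the complex of the two partners at ωB97M-V/def2-TZVP//B3LYP-D3(BJ)/def2-SVP in the gas phase. The structure at the transition state is s-trans: the carbonyl group on C4 has its oxygen on the side of its bond to C4 away from the double bond C4-N9.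

Stay with C4-C2 and N6-C1: once 49% of the stretch of the path in which the bonds change lies behind, the electronic energy at B3LYP-D3(BJ)/def2-SVP in the gas phase has come to 20.8 kcal/mol above the complex of the two partners; C4-C2 measures 2.10 Å (bond order 0.49), N6-C1 measures 2.06 Å (0.49).

From the point at 49% of that stretch the energy has 59.0 kcal/mol yet to fall to the minimum at the product end of the path. The step has a reaction energy of -38.2 kcal/mol in electronic energy between the minima at the two ends of the path at B3LYP-D3(BJ)/def2-SVP in the gas phase.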